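`c1ccc([C:4]#[N+:1][S-:2])cc1.c1coc([C:9]#[CH:3])c1`

A single group differs between these two reactions: on C9 of the terminal alkyne, a 2-furyl ring stands in one and a cyclopropyl ring in the other, as in `C#Cc1ccco1` and `C#CC1CC1`. The second reactant, `[S-:2][N+:1]#[C:4]c1ccccc1`, is common to both; its C4 carries a phenyl ring and is bonded to N1, and N1 is bonded to S2. The labelled reaction of the 2-furyl member is `c1ccc([C:4]#[N+:1][S-:2])cc1.c1coc([C:9]#[CH:3])c1>>c1ccc(-[c:4]2[n:1][s:2][cH:3][c:9]2-c2ccco2)cc1`, and that of the cyclopropyl member is `c1ccc([C:4]#[N+:1][S-:2])cc1.C1CC1[C:9]#[CH:3]>>c1ccc(-[c:4]2[n:1][s:2][cH:3][c:9]2C2CC2)cc1`. Two bonds form, C4-C9 and S2-C3. Each product holds a five-membered ring. The varied group therefore sits directly on an atom that gains a bond, and C3, the other alkyne carbon, is its neighbour.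

Several things are open. How does the barrier compare between the two members? How long is each new bond at the transition state, and what charge sits on the reacting atoms?

For the energies that come now, here the level is ωB97M-V/def2-TZVP//B3LYP-D3(BJ)/def2-SVP in the gas phase, energies are told in electronic energy and a barrier is measured from the separated molecules, save where something else is named. On the barrier, the calculation finds that from the cyclopropyl member to the 2-furyl member the barrier in electronic energy above the separated molecules at ωB97M-V/def2-TZVP//B3LYP-D3(BJ)/def2-SVP in the gas phase goes down by 2.7 kcal/mol, from 12.2 kcal/mol to 9.5 kcal/mol.

Now the transition state of each member. For what comes next, the charges are IAO charges and the bond orders are of Wiberg's kind, in the IAO basis, at B3LYP-D3(BJ)/def2-SVP. The transition state is early in both members. The varied group stands on C9, and the questions about bonds open there: what is the length of C4-C9 in the two members? C4-C9 at the transition state of the cyclopropyl member, 2.33 Å, is shorter than that bond at the transition state of the 2-furyl member, 2.38 Å. Then the neighbouring carbon C3, where S2-C3 forms: how long is that contact? S2-C3 at the transition state of the 2-furyl member, 2.54 Å, is shorter than that bond at the transition state of the cyclopropyl member, 2.65 Å. How evenly do the two bonds change? For the cyclopropyl member, the optimised structure gives this answer: S2-C3 and C4-C9 are about equally far along at the transition state of the cyclopropyl member.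

Now the charges on the reacting atoms, beginning at the carbon that bears the varied group. The charge on C9 at the transition state of the cyclopropyl member, -0.07 e, is more positive than that at the transition state of the 2-furyl member, -0.10 e. At the other alkyne carbon, the charge on C3 at the transition state of the cyclopropyl member, -0.22 e, is more negative than that at the transition state of the 2-furyl member, -0.19 e. On the sulfur atom that bonds to C3, the charge on S2 at the transition state of the 2-furyl member, 0.07 e, is more positive than that at the transition state of the cyclopropyl member, 0.04 e.

Where does the step end? At the product side, the calculation finds that the reaction energy in electronic energy between the separate, relaxed molecules of the two sides at ωB97M-V/def2-TZVP//B3LYP-D3(BJ)/def2-SVP in the gas phase for the cyclopropyl member, -84.6 kcal/mol, is higher than that for the 2-furyl member, -86.4 kcal/mol. Returning to the barriers, the barrier in electronic energy above the separated molecules at B3LYP-D3(BJ)/def2-SVP in the gas phase for the cyclopropyl member, 8.8 kcal/mol, is higher than that for the 2-furyl member, 6.3 kcal/mol.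

Which distance at the transition state goes along with the barrier here?

In this pair the lower barrier in electronic energy above the separated molecules at ωB97M-V/def2-TZVP//B3LYP-D3(BJ)/def2-SVP in the gas phase goes with the shorter S2-C3 distance at the transition state.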